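The case begins with the structures: `C/[C:10](=[CH:6]/[CH-:3][N+:4](c1cccc(C#N)c1)=[CH2:8])[CH3:5]>>C[C:10](/[CH:6]=[CH:3]\[N:4](c1cccc(C#N)c1)[CH3:8])=[CH2:5]`. On the left, N4 carries a benzene ring bearing a cyano group and is doubly bonded to C8, a methylene end. N4 has a formal positive charge and its neighbour C3 a formal negative one. C3 is joined to C6, and C6 is doubly bonded to C10, which holds two methyl groups, one of them C5. On the right, H5 has moved from C5 to C8. The H5-C5 bond breaks, H5-C8 forms, C5-C10 rises to a double bond, C6-C3 rises to a double bond, C10-C6 drops to a single bond and N4-C8 drops to a single bond.

The step drawn here, read from left to right, is a [1,6] shift of hydrogen from a methyl group, cis to the dipole on the far carbon of the vinyl group, to the methylene end of a vinyl azomethine ylide, giving an N-methyl-1-aminodiene.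

How high is the saddle point of this step? What becomes of that number when the kind of energy changes, when the level changes and when a continuum solvent enters? Where does the path end?

For the reference value, unless something else is named, an energy here is an electronic energy at ωB97M-V/def2-TZVP on geometries from B3LYP-D3(BJ)/def2-SVP in the gas phase and a barrier is counted from the reactant at its lowest located minimum. The step then has a barrier of 5.8 kcal/mol above the reactant at its lowest located minimum, in electronic energy at ωB97M-V/def2-TZVP//B3LYP-D3(BJ)/def2-SVP in the gas phase.

The kinds of energy come next, starting from this bare electronic value. Zero-point energy is the vibrational energy that a molecule retains in its lowest vibrational state. With that term, the step shows a barrier of 4.5 kcal/mol above the reactant at its lowest located minimum, in electronic energy with zero-point energy at ωB97M-V/def2-TZVP//B3LYP-D3(BJ)/def2-SVP in the gas phase. For enthalpy, the calculation gives a barrier of 3.5 kcal/mol above the reactant at its lowest located minimum, in enthalpy at ωB97M-V/def2-TZVP//B3LYP-D3(BJ)/def2-SVP in the gas phase. Harmonic free energy brings a barrier of 6.4 kcal/mol above the reactant at its lowest located minimum, in free energy (harmonic, 1 atm) at ωB97M-V/def2-TZVP//B3LYP-D3(BJ)/def2-SVP in the gas phase. Treating the low modes after Grimme brings a barrier of 5.8 kcal/mol above the reactant at its lowest located minimum, in free energy (low modes after Grimme, 1 atm) at ωB97M-V/def2-TZVP//B3LYP-D3(BJ)/def2-SVP in the gas phase.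

The standard state is the next term to vary. The harmonic treatment now gives a barrier of 6.4 kcal/mol above the reactant at its lowest located minimum, in free energy (harmonic, 1 M) at ωB97M-V/def2-TZVP//B3LYP-D3(BJ)/def2-SVP in the gas phase. The low-mode treatment gives a barrier of 5.8 kcal/mol above the reactant at its lowest located minimum, in free energy (low modes after Grimme, 1 M) at ωB97M-V/def2-TZVP//B3LYP-D3(BJ)/def2-SVP in the gas phase.

The geometries now stay fixed while the method changes. Side by side, the barrier in electronic energy above the reactant at its lowest located minimum in the gas phase, always with the saddle point and the minima on both sides as optimised at B3LYP-D3(BJ)/def2-SVP, comes to 4.1 kcal/mol at B3LYP-D3(BJ)/def2-SVP, 3.7 kcal/mol at M06-2X/6-31G(d), 6.3 kcal/mol at M06-2X/def2-TZVP and 5.8 kcal/mol at ωB97M-V/def2-TZVP. Two of these values can be set against the starting level. For the one method with its smaller basis set, going from B3LYP-D3(BJ)/def2-SVP to M06-2X/6-31G(d)//B3LYP-D3(BJ)/def2-SVP, in electronic energy in the gas phase, moves the barrier, counted from the reactant at its lowest located minimum, by 0.4 kcal/mol: the two values count as about the same. In the same way, going from B3LYP-D3(BJ)/def2-SVP to M06-2X/def2-TZVP//B3LYP-D3(BJ)/def2-SVP, in electronic energy in the gas phase, raises the barrier, counted from the reactant at its lowest located minimum, by 2.2 kcal/mol.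

Continuum solvent comes last, in two media. In one of them, at B3LYP-D3(BJ)/def2-SVP, in electronic energy, the SMD (solvation model based on density) continuum model of acetonitrile in place of the gas phase moves the barrier, counted from the reactant at its lowest located minimum, by 0.4 kcal/mol: the two values count as about the same. In the other, at B3LYP-D3(BJ)/def2-SVP, in electronic energy, the SMD (solvation model based on density) continuum model of toluene in place of the gas phase moves the barrier, counted from the reactant at its lowest located minimum, by 0.1 kcal/mol: the two values count as about the same.

The step has a reaction energy of -27.4 kcal/mol between the minima at the two ends of the path, in electronic energy at B3LYP-D3(BJ)/def2-SVP in the gas phase. The path also shows a reaction energy of -31.9 kcal/mol between the minima at the two ends of the path, in electronic energy at ωB97M-V/def2-TZVP//B3LYP-D3(BJ)/def2-SVP in the gas phase.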